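How high is the barrier for this step, and how does its transition state look?

Start where the forecaster started: it could see the structures and the bonds that change, and it could see no number of the calculation. The step as drawn is `C(C[CH:2]=[CH2:9])C/[CH:4]=[C:1](\C1CC1)[CH:6]=[CH2:5]>>C1C[C@H:2]2[CH2:9][CH2:5][CH:6]=[C:1](C3CC3)[C@H:4]2C1`. The step drawn here, read from left to right, is an intramolecular Diels-Alder reaction.

In the reactant, C4-C1 and C6-C5 are drawn as double bonds, joined through the single bond C1-C6, and C1 carries the cyclopropyl group. A chain of three methylene groups links C4 to C2, and C2-C9 is a terminal double bond. Two new bonds form, C4-C2 and C5-C9. C4-C1 and C6-C5 drop to single bonds, C1-C6 rises to a double bond, and C2-C9 drops to a single bond. The product has a five-membered ring and a six-membered ring sharing one bond.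

The forecaster reasoned that the step would have no activating polar group to help it. It reasoned that the terminal alkene would be a poor acceptor and that the diene would have to rotate into the s-cis form. The forecaster thought that the cyclopropyl group on C1 would help only a little. The forecaster argued that the short tether would hold the partners together. The forecaster inferred a figure for the barrier from these points. The forecaster reasoned that C4-C2 should be the shorter forming bond because the three-atom linker would pull those carbons close. It expected C5-C9 between the two terminal methylene carbons to stay the longer one. The forecaster concluded from both distances that the transition state would be central.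

Now the calculation. Here the level is ωB97M-V/def2-TZVP//B3LYP-D3(BJ)/def2-SVP in the gas phase, energies are told in electronic energy and a barrier is measured from the minimum at the reactant end of the path, save where something else is named. With the saddle point and the minima on both sides kept as optimised at B3LYP-D3(BJ)/def2-SVP, the barrier in electronic energy above the minimum at the reactant end of the path in the gas phase comes to 19.7 kcal/mol at B3LYP-D3(BJ)/def2-SVP, 23.1 kcal/mol at B3LYP/6-31G(d), 19.6 kcal/mol at B3LYP-D3(BJ)/6-31G(d), 21.8 kcal/mol at M06-2X/6-31G(d) and 24.9 kcal/mol at ωB97M-V/def2-TZVP. The blind forecast of 27.0 kcal/mol for the barrier in electronic energy above the minimum at the reactant end of the path at ωB97M-V/def2-TZVP//B3LYP-D3(BJ)/def2-SVP in the gas phase turned out 2.1 kcal/mol too high. The whole step comes with a -42.5 kcal/mol reaction energy at ωB97M-V/def2-TZVP//B3LYP-D3(BJ)/def2-SVP in the gas phase, in electronic energy, between the minima at the two ends of the path.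

Next, the geometry. The saddle point has a cis ring fusion. Along the path the bonds change in one stage. The product end of the path has a C4-C2 distance of 1.55 Å at the product end of the path, and the optimised saddle point has a C4-C2 distance of 2.32 Å at the transition state. The forecast of 2.15 Å for C4-C2 turned out 0.17 Å too short. Turning to the other new bond, the path ends with a C5-C9 distance of 1.53 Å at the product end of the path, and the saddle point holds a C5-C9 distance of 2.19 Å at the transition state. On this bond, the forecast of 2.45 Å for C5-C9 turned out 0.26 Å too long.

The bond orders are of Wiberg's kind, in the IAO basis and the charges are IAO charges, at B3LYP-D3(BJ)/def2-SVP. The two new bonds show a bond order of 0.31 for C4-C2 at the transition state and a bond order of 0.40 for C5-C9. The bonds of the conjugated chain carry a bond order of 1.35 for C1-C6, a bond order of 1.47 for C4-C1 and a bond order of 1.50 for C6-C5. Beside them stands a bond order of 1.53 for C2-C9. C4-C2 has made 32% of its change in bond order, and C5-C9 has made 39% of its change in bond order. The two forming bonds have made 35% of their change in bond order on average. As to the look of the transition state, the blind forecast that the transition state would be central does not hold: the transition state is early.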